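In `N/N=C(\O)[CH2:4][C:7]#[N:9]>>N/N=C(\O)[CH2:4][N+:9]#[C-:7]`, the bond to be made is C4-N9 and the bond to be broken is C4-C7. In this step a carbon-nitrogen bond forms and a carbon-carbon bond breaks; the steps of its class, steps that start from one molecule, taken from two public data sets and computed anew, all share this pattern of bonds between the same elements. In the steps of one class the same bonds change and the same ones share an atom; the members have at most 10 non-hydrogen atoms.

The reactant is a nitrile with seven non-hydrogen atoms: three carbons, three nitrogens and one oxygen. C7 is the carbon of its cyano group, joined to N9 by a triple bond and to the methylene carbon C4 by a single bond, and N9 is terminal, bonded to C7 alone. The reacting atoms therefore form a bonded sequence, C4, C7, N9, with C7 in the middle, and the new bond joins the two ends of that sequence. C4 bears two hydrogens and is also bonded to a carbon that carries a hydroxyl group. That carbon is joined by a double bond to a nitrogen, which in turn bears an amino group. Neither molecule holds a ring, and the two have the same atoms, so the step is an isomerisation. The product is an isocyanide: N9, now bonded to C4, carries a formal positive charge, while C7, now terminal and bonded to N9 alone, carries a formal negative charge.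

Geometries from B3LYP-D3(BJ)/def2-SVP; on them electronic energies in the gas phase, barriers from the minimum at the reactant end of the path. -5.1 kcal/mol: by so much this step's barrier moves from B3LYP-D3(BJ)/def2-SVP, 64.9 kcal/mol, to ωB97M-V/def2-TZVP, 59.8 kcal/mol. The 297 steps of its class computed alike show -1.9 kcal/mol in the median for that change, eight of ten between -5.2 kcal/mol and +5.7 kcal/mol: this step lies inside that span. A median move of -1.9 kcal/mol is less than the scatter around it: the allowance counts for more than the median; for a next step computed alike expect the barrier at ωB97M-V/def2-TZVP within 7.6 kcal/mol of its barrier at B3LYP-D3(BJ)/def2-SVP plus the class's median: the sum lay that near in eight of ten or more of the steps counted. Left as it stands, this step's 64.9 kcal/mol at B3LYP-D3(BJ)/def2-SVP lies 5.1 kcal/mol from its barrier at ωB97M-V/def2-TZVP; once the median is added the distance is 3.2 kcal/mol (the sum: 63.0 kcal/mol): within the allowance. This step is itself among the 297 steps counted.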